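`c1cc(-c2ccoc2)[n:5][c:8]([N:9]=[N+:3]=[N-:4])c1>>c1cc(-c2ccoc2)[n:5]2[n:4][n:3][n:9][c:8]2c1`

`COC(=O)Oc1ccc[c:8]([N:9]=[N+:3]=[N-:4])[n:5]1>>COC(=O)Oc1ccc[c:8]2[n:9][n:3][n:4][n:5]12`

The two reactions shown share their class: either one, taken from left to right as drawn, is an azide-tetrazole ring closure.

The single change between the two structures is one group: the 3-furyl member carries a furan ring, bound through one of its carbons, and the methoxycarbonyloxy member carries an oxygen joined to a carbonyl carbon that bears a methoxy group. The left-hand side of each reaction is a six-membered ring holding the nitrogen N5. Its neighbour C8 bears an open azide chain, the atoms N9, N3 and N4 in a row, with a formal plus charge on N3 and a formal minus charge on N4. The right-hand side of each reaction has a new five-membered ring of four nitrogens and one carbon, fused to the six-membered ring, and it carries neither formal charge. For both reactions, the bond that the right-hand side has and the left-hand side lacks is N5-N4, which joins the end of the chain to the ring nitrogen. As drawn, no bond is gone. C8-N9 gains double-bond character, and N9-N3 loses double-bond character. The changed group stands on the ring carbon that is the other neighbour of N5 in the six-membered ring, on both sides of each reaction. That places it next to N5, an atom that takes on a new bond.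

Right-hand side less left-hand side, taken between the reactant and the product, each at its lowest located minimum: that is either member's reaction energy; the level B3LYP-D3(BJ)/def2-SVP and electronic energy are common to the four reaction energies; a difference of 1.0 kcal/mol or less is too close to call; above that, the lower reaction energy is the more negative or less positive one; in the solvent model no structure is relaxed again: reactants and products stand as optimised in the gas phase.

The 3-furyl member has a reaction energy of 0.0 kcal/mol in the gas phase, the methoxycarbonyloxy member one of 6.7 kcal/mol, so that the 3-furyl member lies 6.7 kcal/mol lower.

In a conductor-like polarizable continuum model of acetonitrile the 3-furyl member shows a reaction energy of -4.6 kcal/mol, the methoxycarbonyloxy member one of 2.2 kcal/mol; the two differ by 6.8 kcal/mol, with the 3-furyl member the lower.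

Run the methoxycarbonyloxy member's reaction forwards and the 3-furyl member's backwards, on paper: the energy of that exchange is the methoxycarbonyloxy member's reaction energy less the 3-furyl member's.

On going from the gas phase to the conductor-like model of acetonitrile the reaction energy of the 3-furyl member shifts by -4.6 kcal/mol, the one of the methoxycarbonyloxy member by -4.5 kcal/mol: the difference goes from +6.7 kcal/mol to +6.8 kcal/mol, a change of 0.1 kcal/mol.

For this class the count runs over 217 pairs, which draw on 176 reactions: one reaction energy shifts by 5.8 kcal/mol and a pair's difference by 0.4 kcal/mol (median sizes); in eight pairs out of ten the difference changes by 0.7 kcal/mol at most; of 57 pairs with a lower member in the gas phase, that member is still the lower in the conductor-like model of acetonitrile in 43, the other one in none, and the call is too close in 14; this pair is part of that count.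

On a further pair from this class, the difference in the conductor-like model of acetonitrile can be put equal to the one in the gas phase, a rule that is off by 0.7 kcal/mol or less eight times out of ten; of the 57 ranked pairs the ranking survives in 43; the 0.4 kcal/mol of a difference compares with 5.8 kcal/mol for a reaction energy on its own: at least double; what is measured is the change of medium, not the error of the continuum model.

Held against that rule, this pair's difference changes by 0.1 kcal/mol, within the rule's 0.7 kcal/mol; and the 3-furyl member keeps the lower reaction energy from the gas phase to the conductor-like model of acetonitrile.

How often such an estimate holds was counted on some computed cases of the class; for further cases it may hold less often.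

The gas-phase reaction energies are better taken from ωB97M-V/def2-TZVP, which on the same geometries gives -4.7 kcal/mol for the 3-furyl member and +1.4 kcal/mol for the methoxycarbonyloxy member. In acetonitrile that makes -3.1 kcal/mol for the methoxycarbonyloxy member, which is downhill, not uphill.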